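The forecaster saw the drawn structures, the bonds that change, the level and the medium, but it saw no number of the calculation. The step on the bench chemist's page looks like this: `CC[C:2]#[N+:6][CH2-:1].C[C:8]#[C:5]c1cc(F)cc(F)c1>>CC[C:2]1=[N:6][CH2:1][C:5](c2cc(F)cc(F)c2)=[C:8]1C`. The step drawn here, read from left to right, is a 1,3-dipolar cycloaddition of a nitrile ylide to an alkyne. Partner A is `[CH2-:1][N+:6]#[C:2]CC`, which bears C1, C2 and N6, and partner B is `C[C:8]#[C:5]c1cc(F)cc(F)c1`, which bears C5 and C8.

Reading the drawing, C1 is the methylene end of partner A, joined to N6, and N6 is joined to C2, which carries the ethyl group. In partner B, C5 carries the difluorophenyl ring and C8 carries the methyl group. Two bonds form, C2-C8 and C1-C5. The product is a five-membered ring.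

The forecaster reasoned that partner A would push electrons into partner B. It reasoned that C1 would attack C5 because the ring on C5 could spread the developing negative charge, but that premise is mistaken: attack at C5 puts the charge on C8, where the ring cannot spread it. It expected C1-C5 to be the tighter of the two bonds at the transition state, with C2-C8 clearly longer. The forecaster reasoned that a small frontier gap and the energy released by two new bonds should make the transition state early. The forecaster expected a barrier above the complex that would suit an unstrained alkyne with only mild activation.

Now to the energies. The level is ωB97M-V/def2-TZVP//B3LYP-D3(BJ)/def2-SVP in the gas phase and the energies are given in electronic energy, unless something else is named; a barrier is counted from the complex of the two partners. The path runs in one stage. The climb comes out as a barrier of 13.1 kcal/mol in electronic energy above the complex of the two partners at ωB97M-V/def2-TZVP//B3LYP-D3(BJ)/def2-SVP in the gas phase. The blind forecast of 11.0 kcal/mol for the barrier in electronic energy above the complex of the two partners at ωB97M-V/def2-TZVP//B3LYP-D3(BJ)/def2-SVP in the gas phase came out 2.1 kcal/mol too low. Over the whole step, the calculation has a reaction energy of -90.3 kcal/mol in electronic energy between the minima at the two ends of the path at ωB97M-V/def2-TZVP//B3LYP-D3(BJ)/def2-SVP in the gas phase.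

Next, the orbitals of the two starting molecules. Partner A has the HOMO of partner A at -5.3 eV at B3LYP-D3(BJ)/def2-SVP and the LUMO of partner A at -0.1 eV at B3LYP-D3(BJ)/def2-SVP. Partner B has the HOMO of partner B at -6.6 eV at B3LYP-D3(BJ)/def2-SVP and the LUMO of partner B at -1.3 eV at B3LYP-D3(BJ)/def2-SVP. Setting each filled orbital against the other molecule's empty one, the gap from the HOMO of partner B to the LUMO of partner A at B3LYP-D3(BJ)/def2-SVP, 6.5 eV, is larger than the gap from the HOMO of partner A to the LUMO of partner B at B3LYP-D3(BJ)/def2-SVP, 4.0 eV.

Then the geometry of the saddle point, where a chemist would look for the shape of the new ring. The optimised structure has a C1-C5 distance of 2.63 Å at the transition state. The forecast of 2.20 Å for C1-C5 came out 0.43 Å too short. The other new bond comes out with a C2-C8 distance of 2.34 Å. For this distance, the forecast of 2.75 Å for C2-C8 came out 0.41 Å too long. In the product, the two bonds stand at a C1-C5 distance of 1.51 Å at the product end of the path and a C2-C8 distance of 1.48 Å.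

What remains is the bonding at the saddle point. Here bond orders are Wiberg bond orders in the IAO basis and charges are IAO charges, at B3LYP-D3(BJ)/def2-SVP. Charge has moved between the molecules by then: partner A has given up 0.17 e of charge at the transition state, and partner B has taken up 0.17 e of charge at the transition state. The new bonds carry a C2-C8 bond order of 0.24 at the transition state and a C1-C5 bond order of 0.15. The bonds already present in the partners carry a C8-C5 bond order of 2.51 and a C1-N6 bond order of 1.50. C2-C8 stands at 22% of its change in bond order, and C1-C5 stands at 15% of its change in bond order. The two forming bonds have made 19% of their change in bond order on average. The same structure has a synchronicity of 0.82 at the transition state. As for the position of the saddle point along the path, the blind forecast that the transition state would be early holds: the transition state is early.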